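The forecaster's first thought went to a single hydrogen atom of the substrate. The reaction as drawn is `c1c2c(OC(C)(C)C=C2)cc[c:3]1[C@H:1](n1c2cccnc2nc1)C.c1cc2C([N:2](C(c2cc1)=O)[O:7])=O>>c1c2C=CC(C)(Oc2cc[c:3]1[C:1](C)n1c2c(nc1)nccc2)C.c1cc2C(=O)[N:2]([OH:7])C(c2cc1)=O`. In kind, the step is a hydrogen atom transfer to the phthalimide N-oxyl radical.

What would make that hydrogen easy to remove? The forecaster reasoned that C1 would be a tertiary position with unusually good stabilisation. The forecaster reasoned that the radical would be benzylic and would delocalise into an arene made electron-rich by the chromene ring oxygen. It reasoned that the azole nitrogen and the methyl group would add further stabilisation. The forecaster concluded that the C1-H1 bond should be clearly weaker than the oxygen-hydrogen bond formed.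

How high should the barrier be? The forecaster argued that an electrophilic oxyl and an electron-rich benzylic carbon should stabilise the transition state through partial charge transfer. It reasoned that full benzylic overlap should need C1-H1 roughly perpendicular to the arene plane, and that the azole and the methyl group could hinder this. It expected the two partners to loosen their contact in part, and that this should raise the barrier. The forecaster concluded with one estimate for the barrier.

How far should the two bonds to H1 have changed at the saddle point? The forecaster expected C1-H1 to stretch only moderately. It expected H1-O7 to stay long relative to its final length.

What does the calculation say? The scale is gas-phase electronic energy, from the partners' complex. The source of energies and geometries is a neural network potential, OrbMol v2. The potential was built to copy ωB97M-V with def2-TZVPD. A small network taught on like steps at the potential's target DFT level adjusted the electronic energies and left the geometries unchanged.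

How high is the climb? This step has a barrier that comes to 19.4 kcal/mol. The blind guess of 11.0 kcal/mol for the barrier lay 8.4 kcal/mol too low. The step also comes with an energy change of 3.4 kcal/mol between the two end minima, where the products lie together as one complex. At this level and between these complexes, the step is uphill, so the guess that C1-H1 would be clearly weaker than the oxygen-hydrogen bond formed was not borne out. The start is one located arrangement of the partners, in one conformer, which need not be the lowest.

Do the neighbouring bonds differ between the computed structures? For the bond from C1 into the ring, the calculation returns C1-C3 at 1.52 Å at the start of the path, a C1-C3 distance of 1.47 Å in the transition state and a C1-C3 distance of 1.42 Å at the end of the path. For the nitrogen-oxygen bond of the oxyl, the optimised structures show N2-O7 of length 1.25 Å at the start of the path, an N2-O7 distance of 1.32 Å in the transition structure and an N2-O7 distance of 1.36 Å at the product end.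

What of the breaking bond? The computed structures give a C1-H1 length of 1.09 Å at the path's reactant end and a C1-H1 distance of 1.30 Å at the transition state. The guess of 1.27 Å for C1-H1 lay 0.03 Å too short.

And the forming bond? The optimised geometries have H1-O7 measuring 0.98 Å in the path's last minimum and an H1-O7 distance of 1.26 Å at the saddle point. The guess of 1.24 Å for H1-O7 came out 0.02 Å too short. The electronic energies include no zero-point energy, while a hydrogen moves in this step.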